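Two bonds have to change in `C[C:7]#[N+:10][C-:5](c1cccc(F)c1)[CH:9]=[C:6](C)[CH3:2]>>C/[CH:7]=[N:10]/[C:5](c1cccc(F)c1)=[CH:9]\[C:6](C)=[CH2:2]`: H2-C7 forms and H2-C2 breaks. As drawn, from left to right, this step is a [1,6] shift of hydrogen from a methyl group, cis to the dipole on the far carbon of the vinyl group, to the nitrile carbon of a C-vinyl nitrile ylide, giving a 2-azatriene. The reactant is a nitrile ylide, drawn with a triple bond between C7 and N10, a formal positive charge on N10 and a formal negative charge on C5. C7 is the nitrile carbon: it carries a methyl group and has no hydrogen in the reactant, while in the product it holds the former H2. C2 is a methyl carbon on C6, and C6 carries a second methyl group. With H2 gone, C2 is the methylene end of the product. C5 bears a phenyl ring with a fluorine meta to the point of attachment, and it is also bonded to C9, the vinyl carbon that carries one hydrogen. Along the carbon chain, the drawn bonds change in alternation: C2-C6 rises to a double bond, C6-C9 drops to a single bond, and C9-C5 rises to a double bond. The triple bond between the nitrile carbon and the nitrogen is drawn as a double bond on the product side. The product is an uncharged open chain of six atoms, running C2, C6, C9, C5, N10, C7, with three double bonds alternating with two single bonds. The level is B3LYP-D3(BJ)/def2-SVP in the gas phase, for geometries and harmonic frequencies too; in this class one molecule becomes another; a reaction energy here is the product side's energy less the reactant side's, taken between the reactant and the product, each at its lowest located minimum; 298.15 K, every species an ideal gas at 1 atm; the entropy term means minus the temperature times the entropy of the product side less that of the reactant side, so lost entropy shows as a plus. For this step the calculation gives a reaction energy of -18.3 kcal/mol in electronic energy and of -17.0 kcal/mol in free energy: its correction is +1.3 kcal/mol. By itself the entropy term is +0.8 kcal/mol: no molecule is gained or lost, so almost none of the free motion becomes vibration, or vibration free motion; beside the entropy term stands +0.5 kcal/mol of zero-point energy and thermal enthalpy. Whatever the class, over 17,607 computed steps in which one molecule becomes another, the largest with 26 non-hydrogen atoms, the corrections centre on a median of +0.1 kcal/mol, with four in five between -1.6 kcal/mol and +3.1 kcal/mol; where no class is known, the rule by the count of molecules adds nothing to the electronic reaction energy; keep a margin of 3.0 kcal/mol. Taken by itself, this class has 166 counted steps with a median correction of +2.2 kcal/mol, and +1.3 kcal/mol to +3.2 kcal/mol holds four in five; the step told here stands at the lower end of that range. To estimate the reaction energy in free energy of a further step of this class, add 2.2 kcal/mol to its electronic reaction energy and allow a margin of 1.0 kcal/mol, and at least four in five of the counted corrections lie that near the median; neither margin says how accurate a reaction energy is at this level: each measures the spread of the correction. Worked on this step, the rule by the count of molecules keeps -18.3 kcal/mol; the calculation has -17.0 kcal/mol; the two lie 1.3 kcal/mol apart, inside the count's margin of 3.0 kcal/mol. Worked with the class's median, -18.3 kcal/mol plus 2.2 kcal/mol comes to -16.1 kcal/mol, which lies 0.9 kcal/mol from the computed -17.0 kcal/mol, inside the class's margin of 1.0 kcal/mol; the nearer estimate is the class's.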